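The groups at the reacting atoms can be read off the drawing: `C[N:7]=[CH2:9].C[O:2][CH3:3]>>C[N:7]([CH2:9][O:2]C)[CH3:3]`. The steps classed with this one are steps that start from two molecules, taken from a public data set and computed anew; they share one pattern of bonds with it: a carbon-nitrogen bond forms, a carbon-oxygen bond forms, a carbon-oxygen bond breaks and a carbon-nitrogen double bond becomes a single bond. In the steps of one class the same bonds change and the same ones share an atom; the members have at most 10 non-hydrogen atoms. One molecule, `[CH2:9]=[N:7]C`, is an imine: N7 carries one methyl group and a double bond to C9, and C9 is a methylene end with two hydrogens. The other, `C[O:2][CH3:3]`, is dimethyl ether, in which O2 stands between two methyl groups; the carbon of one of them is labelled C3. Both molecules are neutral as drawn. The methyl group of C3 changes partner, from oxygen to nitrogen: C3-O2 breaks and C3-N7 forms. The oxygen, with the methyl group it keeps, goes to the methylene end, where O2-C9 forms. C9-N7 drops to a single bond. At the saddle point, C3, N7, C9 and O2 make a ring of four atoms. In the open-chain product, `C[O:2][CH2:9][N:7](C)[CH3:3]`, N7 now bears two methyl groups and C9 through single bonds, C9 bears N7, O2 and two hydrogens, and O2 links C9 to a methyl group. Electronic energies in the gas phase, barriers from the separated molecules; both levels on geometries from B3LYP-D3(BJ)/def2-SVP. Between B3LYP-D3(BJ)/def2-SVP and ωB97M-V/def2-TZVP this step's barrier moves by +4.7 kcal/mol: from 70.2 kcal/mol to 74.9 kcal/mol. Over 70 steps of the class, computed alike, that change has a median of +4.3 kcal/mol; its middle eight tenths run from +2.3 kcal/mol to +7.9 kcal/mol: this step lies inside that span. What to allow for on a next step of this class computed alike: 3.6 kcal/mol around the barrier at B3LYP-D3(BJ)/def2-SVP with the class's median added, as in eight of ten or more of these steps. This step's own barriers, 70.2 kcal/mol at B3LYP-D3(BJ)/def2-SVP and 74.9 kcal/mol at ωB97M-V/def2-TZVP, differ by 4.7 kcal/mol; the sum with the median, 74.5 kcal/mol, is 0.4 kcal/mol off, within the allowance. This step is itself among the 70 steps counted.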